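In `CO[CH:6]=[CH2:5].C[CH2:7][CH2:9][OH:3]>>[O:3]=[CH2:9].CO[CH:6]([CH3:5])[CH2:7]C` the bonds to be made are H3-C5 and C7-C6, and the bonds to be broken are O3-H3 and C9-C7.

By its class are meant the steps of two public data sets, computed anew, that share its pattern of bonds formed, broken and changed in order between the same elements.

What are the two molecules? One is methyl vinyl ether, `[CH2:5]=[CH:6]OC`, and the other is the straight-chain alcohol propanol, `C[CH2:7][CH2:9][OH:3]`. In the ether a double bond joins C6 and C5. C6 carries the methoxy group and one hydrogen, and C5 is a methylene end with two hydrogens. The alcohol is a chain of three carbons: C7 carries a methyl group and two hydrogens, and it is bonded to C9. C9 carries two hydrogens and is bonded to O3, which carries H3.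

How do the four bonds connect? H3 passes from O3 to C5, so O3-H3 breaks and H3-C5 forms. The C9-C7 bond is lost, and C7 takes up a new bond to C6. Two further bonds change without breaking: C6-C5 drops to a single bond, and C9-O3 rises to a double bond.

Which atoms take part at the saddle point? There the reacting atoms form a ring of six atoms; taken around the ring, they are O3, H3, C5, C6, C7 and C9.

What comes out of the step? One product is formaldehyde, `[CH2:9]=[O:3]`, in which C9 keeps its two hydrogens. The other is sec-butyl methyl ether, `C[CH2:7][CH:6]([CH3:5])OC`, in which C6 bears an ethyl group through C7, and C5 is a methyl group with the former H3 as its third hydrogen.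

Geometries from B3LYP-D3(BJ)/def2-SVP; on them electronic energies in the gas phase, barriers from the separated molecules.

At M06-2X/def2-TZVP this step's barrier is 83.5 kcal/mol, at ωB97M-V/def2-TZVP 82.5 kcal/mol: a move by -1.0 kcal/mol.

In its class, 68 steps computed alike, the same change comes to -0.3 kcal/mol in the median and to between -1.1 kcal/mol and +1.4 kcal/mol in eight of ten: this step lies inside that span.

Between M06-2X/def2-TZVP and ωB97M-V/def2-TZVP the class's median move is small, -0.3 kcal/mol: on a next step of this class computed alike it is the allowance that counts: 1.7 kcal/mol around the barrier at M06-2X/def2-TZVP with the median added, as in eight of ten or more of these steps.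

This step's own sum, 83.2 kcal/mol, misses its barrier at ωB97M-V/def2-TZVP by 0.7 kcal/mol: within the allowance; with nothing added the two barriers lie 1.0 kcal/mol apart; this step is itself among the 68 steps counted.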